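The forecaster's first thought on seeing `C[CH:5]=[N+:2]=[N-:7].C[C:8]#[C:6]Cc1ccccc1>>C[C@H:5]1[N:2]=[N:7][C:6](Cc2ccccc2)=[C:8]1C` was of a single transition state that should join the three-atom diazo unit to the two alkyne carbons. The step drawn here, read from left to right, is a 1,3-dipolar cycloaddition of a diazo compound to an alkyne. Partner A is `C[CH:5]=[N+:2]=[N-:7]`, which bears N2, C5 and N7, and partner B is `C[C:8]#[C:6]Cc1ccccc1`, which bears C6 and C8.

In partner A, C5 carries a methyl group and a hydrogen and is joined to N2, and N2 is joined to the terminal N7. In partner B, C8 carries a methyl group, C6 carries a benzyl group, and a triple bond joins the two. Two bonds form, C5-C8 and N7-C6, and the drawn product is a five-membered ring. C5-N2 drops to a single bond, and C8-C6 is drawn double in the product, with C5 as the one saturated ring carbon.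

The forecaster reasoned that the rate would be governed by the highest occupied orbital of the dipole acting on the lowest unoccupied orbital of the alkyne. It expected the methyl group on C5 to help slightly by raising that donor orbital. The forecaster argued that the methyl group on C8 and the benzyl group on C6 would raise the acceptor orbital of the alkyne and slow the reaction. It thought that the substituents on the alkyne and the methyl group on C5 would add further to the barrier. The forecaster concluded that the barrier should stand somewhat above that of the unsubstituted parent.

For the two new bonds, the forecaster expected C5-C8 to be the shorter one at the saddle point, because the largest donor coefficient of the dipole should sit on carbon. N7-C6 should be the longer and looser contact. The forecaster reasoned that a triple bond and a dipole giving way to two strong sigma bonds should release much energy. It concluded that the transition state should lie early with both forming bonds still long.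

The calculation opens on the separate molecules, with the HOMO of partner A at -5.7 eV at B3LYP-D3(BJ)/def2-SVP and the LUMO of partner A at -1.2 eV at B3LYP-D3(BJ)/def2-SVP. Partner B has the HOMO of partner B at -6.6 eV at B3LYP-D3(BJ)/def2-SVP and the LUMO of partner B at -0.3 eV at B3LYP-D3(BJ)/def2-SVP. The gap from the HOMO of partner A to the LUMO of partner B at B3LYP-D3(BJ)/def2-SVP, 5.4 eV, and the gap from the HOMO of partner B to the LUMO of partner A at B3LYP-D3(BJ)/def2-SVP, 5.4 eV, are about the same.

Bringing the two molecules into contact leads to a transition state in which the reacting atoms form a ring of five atoms. The path runs in one stage, and the saddle point has a single imaginary frequency of 434i cm-1. Of the stretching of the two forming bonds in the imaginary mode, C5-C8 makes up 65%. The optimised structure has C5-C8 measuring 2.29 Å at the transition state, and the forecast of 2.22 Å for C5-C8 was 0.07 Å too short, which counts as a hit. The second new bond stands at N7-C6 measuring 2.33 Å. The forecast of 2.48 Å for N7-C6 was 0.15 Å too long, which counts as a hit. The path ends with C5-C8 measuring 1.50 Å at the product end of the path and N7-C6 measuring 1.43 Å.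

For the electronic structure along the way, the charges are IAO charges and the bond orders are of Wiberg's kind, in the IAO basis, at B3LYP-D3(BJ)/def2-SVP. The bond order of C5-C8 at the transition state, 0.28, and that of N7-C6, 0.24, are about the same. Among the bonds already present in the reactants, the saddle point has a C5-N2 bond order of 1.31 at the transition state, a C8-C6 bond order of 2.51 and an N2-N7 bond order of 2.28. C5-C8 has covered 28% of the way to its product bond order, and N7-C6 has covered 22% of the way to its product bond order. The two forming bonds have made 25% of their change in bond order on average. The blind forecast that the transition state would be early holds: the transition state is early.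

The charges give a further view of the same structure. Between the partners, partner A has given up 0.09 e of charge at the transition state, and partner B has taken up 0.09 e of charge at the transition state. Atom by atom, the diazo termini show -0.24 e on C5 at the reactant end of the path beside -0.13 e on C5 at the transition state, and -0.17 e on N7 at the reactant end of the path beside -0.12 e on N7 at the transition state. The alkyne carbons show -0.06 e on C8 at the reactant end of the path beside -0.08 e on C8 at the transition state, and -0.07 e on C6 at the reactant end of the path beside -0.08 e on C6 at the transition state.

The energies remain. Energies are given in electronic energy at ωB97M-V/def2-TZVP//B3LYP-D3(BJ)/def2-SVP in the gas phase and a barrier is counted from the separated molecules, unless something else is named. Across the whole step the calculation gives a reaction energy of -59.6 kcal/mol between the separate, relaxed molecules of the two sides, in electronic energy at ωB97M-V/def2-TZVP//B3LYP-D3(BJ)/def2-SVP in the gas phase. The climb to the saddle point comes to a barrier of 16.2 kcal/mol above the separated molecules, in electronic energy at ωB97M-V/def2-TZVP//B3LYP-D3(BJ)/def2-SVP in the gas phase. The blind forecast of 17.0 kcal/mol for the barrier in electronic energy above the separated molecules at ωB97M-V/def2-TZVP//B3LYP-D3(BJ)/def2-SVP in the gas phase was 0.8 kcal/mol too high, which counts as a hit.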